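What sits on the reacting atoms can be read off the drawing: `C[C:3]1=[C:8](F)[CH2:6][C:5](=O)[O:7][CH2:9]1>>C[C:3]([C:8](F)=[CH2:6])=[CH2:9].O=[C:5]=[O:7]`. The reactant is a six-membered ring. C3 carries the methyl group, C8 carries the fluorine, and a double bond joins those two carbons. C6 is a methylene group between C8 and the carbonyl carbon C5. C5 is bonded to the ring oxygen O7, O7 to the methylene carbon C9, and C9 to C3. Two bonds must break: C6-C5 and C9-O7. C5 leaves with both its oxygens as `O=[C:5]=[O:7]`. The chain of C9, C3, C8 and C6 stays behind as the diene `[CH2:9]=[C:3](C)[C:8](=[CH2:6])F`. To get there, C6-C8 rises to a double bond, C3-C9 rises to a double bond, C8-C3 drops to a single bond, and O7-C5 rises to a double bond. As drawn, from left to right, this step is a retro-hetero-Diels-Alder loss of carbon dioxide from a 3,6-dihydro-2-pyranone to a diene.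

The drawing leaves questions open: how many stages, which sequence, what cost? The forecaster pictured six electrons shifting around the ring, and it expected a single concerted transition state with no intermediate. The forecaster reasoned that C9-O7 would be the weaker and the more polar of the two breaking bonds. It reasoned that stretching this bond should give C9 allylic character reaching toward the methyl-bearing C3. Stretching C6-C5 should put charge or unpaired character on C6, and the forecaster thought the fluorine on C8 would do little to help. So C9-O7 should lead and C6-C5 should follow. The forecaster judged that the transition state should sit roughly midway, with both bonds stretched. The forecaster argued that two bonds would have to be loosened at once, and it expected the methyl and the fluorine to lower the barrier only slightly.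

Each of these claims needs a number, and a number needs its terms. Barriers are counted from the minimum at the reactant end of the path; unless something else is named they are given in electronic energy, in the gas phase, at B3LYP-D3(BJ)/def2-SVP. Likewise, by bond order is meant the Wiberg bond order in the IAO basis.

Does the path pass through anything that could be isolated as a stage of its own? On the form of the path: the blind forecast that the path would run in one stage holds: the path has a single stage.

That leaves a single climb to inspect, and the things to watch on it are the two breaking bonds. Where do they stand close to the start of the stretch in which bonds change? 4% into the stretch of the path in which the bonds change, the electronic energy at B3LYP-D3(BJ)/def2-SVP in the gas phase stands at 13.7 kcal/mol above the minimum at the reactant end of the path; C6-C5 is 1.53 Å long (bond order 0.93), C9-O7 is 1.60 Å long (0.84).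

A sceptic next asks for the summit, since every claim about position depends on it. Where does it lie? The transition state comes at 52% of the stretch of the path in which the bonds change. The same two bonds are the ones to look at there: 52% into the stretch of the path in which the bonds change, the electronic energy at B3LYP-D3(BJ)/def2-SVP in the gas phase stands at 38.5 kcal/mol above the minimum at the reactant end of the path; C6-C5 is 1.75 Å long (bond order 0.64), C9-O7 is 2.19 Å long (0.28). At 52% of that stretch the path is not yet at its end: the energy there lies 37.4 kcal/mol above the minimum at the product end of the path. The step has a reaction energy in electronic energy between the minima at the two ends of the path at B3LYP-D3(BJ)/def2-SVP in the gas phase that comes to 1.1 kcal/mol.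

How high is that summit? The calculation gives a barrier of 38.5 kcal/mol in electronic energy above the minimum at the reactant end of the path at B3LYP-D3(BJ)/def2-SVP in the gas phase. Beside it stands a barrier of 43.4 kcal/mol in electronic energy above the minimum at the reactant end of the path at ωB97M-V/def2-TZVP//B3LYP-D3(BJ)/def2-SVP in the gas phase. The blind forecast of 38.0 kcal/mol for the barrier in electronic energy above the minimum at the reactant end of the path at B3LYP-D3(BJ)/def2-SVP in the gas phase was 0.5 kcal/mol too low, which counts as a hit.

As to where the saddle point sits, the blind forecast that the transition state would be central holds: judged by how far the bond changes have come, the transition state is central.

A single stage still leaves open whether the two bonds go in step, and one snapshot at the summit is thin evidence for that. A better test is to ask at what place on the path each bond has gone through the middle of its change. For the carbon-oxygen bond, C9-O7 is half changed at 40% of the stretch of the path in which the bonds change. For the carbon-carbon bond, C6-C5 is half changed at 62% of that stretch. The summit gives the same reading: at the transition state, C9-O7 is further along than C6-C5. Regarding the sequence, the blind forecast that C9-O7 would change before C6-C5 along the path holds: along the path C6-C5 lags behind C9-O7.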